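`[Ni:2](<-[P:5](C(C)C)(C(C)C)C(C)C)([Br:3])[CH2:6][CH2:4]c1cc(F)c(cc1OC(C)C)/N=c1/n2n(c(s1)=S)CCCC2`

Both sides of this step carry the same aryl ring on C4, with its fluorine, its isopropoxy group and its nitrogen link to the fused heterocycle with the thione sulfur. We put the whole step on the board: `[Ni:2](<-[P:5](C(C)C)(C(C)C)C(C)C)([Br:3])[CH2:6][CH2:4]c1cc(F)c(cc1OC(C)C)/N=c1/n2n(c(s1)=S)CCCC2>>[NiH:2]<-1(<-[P:5](C(C)C)(C(C)C)C(C)C)([Br:3])<-[CH:4](=[CH2:6]1)c1cc(F)c(cc1OC(C)C)/N=c1\sc(=S)n2CCCCn12`. The step is the loss of a beta hydrogen from a nickel alkyl to the metal. In the starting complex Ni2 bears triisopropylphosphine and bromide. At the start H4 and C4 are held by Ni2 in an agostic contact that is not drawn. The geometries and energies rest on OrbMol v2, which is a neural network potential. By the drawing, Ni2-H4 forms while C4-H4 breaks; C4 joins Ni2 as part of the bound alkene.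

The forecaster saw the drawing, the kind of step, the method and a note on the starting form, and no number. It read the start as a neutral nickel alkyl whose C4-H4 bond already leaned on the metal, with much of the approach paid for ahead of the saddle point. It pictured a short slide of H4 from C4 onto Ni2 while C6 and C4 rotated toward a side-on alkene. Stretching that stabilising contact was going to cost something, and the forecaster judged the alkene only moderately held, with the new hydride opposite bromide and the alkene opposite the donating phosphine, whose isopropyl groups also crowded the aryl group a little as C4 swung inward. Against that, it reasoned, the benzylic C4 and the aryl ring, with its donating alkoxy group ortho to C4, supported partial positive charge as the hydrogen left with its electrons, and the ring then conjugated with the forming double bond. The forecaster judged that bromide, weak-field and pi-donating, kept the metal electron-poor enough to hold the contact and helped it accept the hydride, and it set aside the distant fluorine and heterocycle. All this led the forecaster to expect a small barrier, of the sort typical of first-row agostic systems. The saddle point was placed late in metal-hydrogen bonding, with Ni2-H4 only slightly longer than a finished hydride bond, the starting contact being already tight.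

Now we turn to the calculation, and we take the energies first. OrbMol v2 approximates ωB97M-V/def2-TZVPD; a small network trained at that level on like steps corrected the electronic energies. The complex was taken as a singlet throughout. The scale is gas-phase electronic energy, from the starting minimum. The step has a 2.3 kcal/mol barrier. A single initial conformer stands behind the barrier. The guess of 5.0 kcal/mol for the barrier lay 2.7 kcal/mol too high. The end minus the start is 0.7 kcal/mol, too little to call one the lower. One barrier of the step, forward or back, lies near the method's error. The electronic energies include no zero-point energy, while a hydrogen moves in this step.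

Next we follow the moving hydrogen along the board. C4-H4 is 1.23 Å at the outset, and Ni2-C4 is 2.11 Å at the outset. Ni2-H4 stands at 1.44 Å at the top, against 1.59 Å at the outset and 1.43 Å at the finish. For Ni2-H4 at the saddle the forecast stood at 1.47 Å, 0.03 Å too long. The saddle-point length of C4-H4 is left out, as the method fixes it less well. We then read the carbon pair, C6 and C4, which stay bonded throughout. Ni2-C6 is 1.89 Å at the outset and 2.01 Å at the top, and at the top C6-C4 comes to 1.40 Å; it is 1.47 Å at the outset and 1.36 Å at the finish. Last we write down the ligands on Ni2. Ni2-P5 runs from 2.25 Å at the outset to 2.19 Å at the top and to 2.14 Å at the finish, and Ni2-Br3 is 2.36 Å at the top, against 2.31 Å at the outset and 2.39 Å at the finish. At the top the angle P5-Ni2-H4 comes to 83°; it is 88° at the outset and 76° at the finish. At the start C6 stands across Ni2 from P5, at the end the former H4 from Br3, and no rearranged form was calculated.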